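The one bond that has to be made in `c1cc(-c2cc[n:9][c:2]([N:4]=[N+:3]=[N-:8])c2)co1>>c1cc(-c2cc[n:9]3[n:8][n:3][n:4][c:2]3c2)co1` is N9-N8, and as drawn no bond has to be broken. As drawn, from left to right, this step is an azide-tetrazole ring closure. N9 is the nitrogen of the six-membered ring, N8 the terminal nitrogen of the azide group. The azide group stands on C2, the ring carbon next to N9, and runs from N4 through the central N3 to N8. Read from N9 through C2, N4 and N3 to N8, the reactant offers an open chain whose two ends are the atoms of the new bond. A furan ring is attached to the ring carbon para to N9; it carries no labels and is drawn the same on both sides of the arrow. The reactant carries formal charges, plus on N3 and minus on N8, and the product as drawn carries none. The product holds a five-membered ring of four nitrogens and one carbon, fused to the six-membered ring. By bond order is meant the Wiberg bond order in the IAO basis. Two further bonds change in the same step: C2-N4 gains double-bond character, and N3-N8 has a computed bond order that goes down.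

Four things are open. How high is the barrier on the way from one structure to the other? Where on the path does the transition state lie? Does the path pass through one stage of bond change or several? And how do the two ends of the path compare in energy?

For the energies, what follows is electronic energy at B3LYP-D3(BJ)/def2-SVP in the gas phase wherever nothing else is named, with each barrier counted from the minimum at the reactant end of the path. The atoms to watch along the path are N9 and N8, the two ends of the open chain. In the calculation, 3% into the stretch of the path in which the bonds change, the electronic energy at B3LYP-D3(BJ)/def2-SVP in the gas phase stands at 14.3 kcal/mol above the minimum at the reactant end of the path; N9-N8 is 2.44 Å long (bond order 0.09). The next thing to look at is the shape of the whole stretch. Along the path the bonds change in one stage. The top of the climb is the next question. The climb comes out as a 20.4 kcal/mol barrier in electronic energy above the minimum at the reactant end of the path at B3LYP-D3(BJ)/def2-SVP in the gas phase. Beside it stands a 20.0 kcal/mol barrier in electronic energy above the minimum at the reactant end of the path at ωB97M-V/def2-TZVP//B3LYP-D3(BJ)/def2-SVP in the gas phase. The position of that top on the path is what remains to place. On the computed path, the transition state comes at 48% of the stretch of the path in which the bonds change. Judged by how far the bond changes have come, the transition state is early. Just past that saddle point, N9 and N8 are once more the pair to look at, now at the top of the climb. 49% into the stretch of the path in which the bonds change, the electronic energy at B3LYP-D3(BJ)/def2-SVP in the gas phase stands at 20.4 kcal/mol above the minimum at the reactant end of the path; N9-N8 is 1.97 Å long (bond order 0.46). At 49% of that stretch the path is not yet at its end: the energy there lies 19.3 kcal/mol above the minimum at the product end of the path. The step as a whole has a 1.1 kcal/mol reaction energy in electronic energy between the minima at the two ends of the path at B3LYP-D3(BJ)/def2-SVP in the gas phase. With the geometries unchanged, a better level, ωB97M-V/def2-TZVP, gives this step a reaction energy of -4.4 kcal/mol. In electronic energy the step is therefore downhill, not uphill.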